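I start with the groups next to the metal, in this step: `[Cu:2]<-1(<-[P:5](C)(C)C)(<-[CH2:1]=[CH:4]1CN1C(C(Sc2c1cccc2)(C)C)=O)[B:3]1OCCO1>>[Cu:2]([C@@H:4](CN1c2c(cccc2)SC(C)(C)C1=O)[CH2:1][B:3]1OCCO1)<-[P:5](C)(C)C`. At the start Cu2 holds trimethylphosphine and a boryl group. The boron sits in a ring with two oxygens and an ethylene bridge. The third neighbour of Cu2 is the alkene C1-C4, held side-on. A methylene on C4 ties that alkene to the nitrogen of a lactam ring fused to benzene, and that ring also holds sulfur and a carbon with two methyl groups. The step is the shift of a boryl group from copper to the end carbon of a bound alkene. As the drawing has it, C1-B3 forms, and Cu2-B3 and Cu2-C1 break. In the end drawing Cu2 stays on C4 as an alkyl, and the phosphine stays on Cu2. Energies and coordinates stem from a neural network potential named OrbMol v2; OrbMol v2 approximates ωB97M-V/def2-TZVPD, and a small network trained at that level on similar steps corrected energies and geometries alike. All three points were treated as singlets. This is one step of the cycle, from a complex treated as already formed. No other reactive group of the molecule was tried. The direction of addition was fixed by the drawing and not chosen by the calculation, and the direction that puts Cu2 on C1 is not told here. I keep to this one path from here.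

The forecaster was given the drawing, the kind of step, the method and a note on the starting form, but no number. The forecaster judged that the strong phosphine and boryl donors made the metal electron-rich, and it expected a well-held side-on alkene that had to slip before reacting. It reasoned that this terminal alkene, with no aryl or carbonyl group beside it, was less activated than a styrene, and that the lactam nitrogen gave only inductive help. It expected little steric penalty from the amide and settled on a moderate barrier. It pictured a four-centred saddle in which the empty boron orbital took density from C1, the less hindered end, while Cu2 slid onto C4. It judged that a boryl group migrates readily, and it placed the saddle early, with the copper-boron bond only a little stretched. It expected a roughly linear phosphine-copper secondary alkyl as the product, perhaps with a weak contact from the amide oxygen or the boron. It reasoned that strong carbon-boron and carbon-carbon sigma bonds, replacing the pi bond and the copper-boron bond, made the step clearly downhill, though it was mistaken to count the carbon-carbon sigma bond, which the alkene already has; the second new sigma bond is copper-carbon.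

Now I set that beside the calculation. Values are gas-phase electronic energy, measured from the starting minimum. The step climbs over a barrier that comes to 9.1 kcal/mol. The barrier belongs to a single starting conformer. For the barrier the guess was 14.0 kcal/mol, 4.9 kcal/mol too high. I look at the far side next. The second minimum sits 25.1 kcal/mol below the first. From there the step faces a return barrier of 34.2 kcal/mol. On the end minus the start the forecaster offered -22.0 kcal/mol, which is 3.1 kcal/mol too high.

What happens at the metal along the way? Cu2-B3 runs from 2.04 Å in the reactant form to 2.05 Å in the transition structure. On Cu2-B3 at the saddle the forecaster offered 2.14 Å, which is 0.09 Å too long. Cu2-C1 stands at 1.98 Å in the transition state, against 2.03 Å in the reactant form and 2.89 Å in the product form. Cu2-C4 is 2.14 Å in the reactant form, 2.01 Å at the transition state and 1.97 Å in the product form. I follow the old alkene next. C4-C1 moves from 1.38 Å through 1.48 Å in the transition structure to 1.54 Å. I check the phosphine as well. Cu2-P5 moves from 2.26 Å through 2.17 Å at the transition state to 2.21 Å. Last I come to the new bond. C1-B3 is 1.56 Å in the product form. No length is given for C1-B3 in the transition structure, where the method is less certain.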